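In `F[c:8]1[c:12]([O:1][CH2:5][CH:11]=[CH2:6])[cH:4][cH:9][cH:3][cH:7]1>>F[C@:8]1([CH2:6][CH:11]=[CH2:5])[C:12](=[O:1])[CH:4]=[CH:9][CH:3]=[CH:7]1`, the bond C8-C6 has to be made and the bond O1-C5 has to be broken. The step drawn here, read from left to right, is a Claisen-type [3,3]-sigmatropic rearrangement of an allyl vinyl or allyl aryl ether, sulfide or amine.

What is the starting molecule? The reactant `[CH2:6]=[CH:11][CH2:5][O:1][c:12]1[cH:4][cH:9][cH:3][cH:7][c:8]1F` is an allyl aryl ether. Its benzene ring is built from C8, C12, C4, C9, C3 and C7. The ether oxygen O1 sits on C12 and links the ring to the allyl chain. In that chain, C5 is the methylene carbon bound to O1, C11 is the middle carbon, and C6 is the terminal methylene carbon, joined to C11 by a double bond.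

What sits on and next to the reacting atoms? C8 is the ring carbon next to C12, and it bears fluorine. Apart from O1, this is the one substituent on the ring. C7, the neighbour of C8, carries a hydrogen, and so does C4, the neighbour of C12. The allyl chain bears hydrogens alone: two on C5, one on C11 and two on C6.

What is the product? The product `[CH2:5]=[CH:11][CH2:6][C@:8]1(F)[CH:7]=[CH:3][CH:9]=[CH:4][C:12]1=[O:1]` is a cyclohexadienone built on the same six ring atoms. C8 holds fluorine, C6, C12 and C7, and it has no hydrogen. C12 is a carbonyl carbon with O1 as its oxygen. The allyl chain is attached through its other end: C6 is the methylene carbon on C8, and C5 is the terminal methylene carbon.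

Which other bonds change? C12-O1 rises to a double bond. In the chain, C5-C11 rises to a double bond and C11-C6 drops to a single bond. In the ring, C8-C12, C7-C8, C12-C4 and C9-C3 each drop to a single bond, while C4-C9 and C3-C7 each rise to a double bond.

Which atoms make up the ring of the saddle point? That ring runs through O1, C5, C11, C6, C8 and C12, and its shape is a chair.

Energies are electronic, at B3LYP-D3(BJ)/def2-SVP in the gas phase, counted from the minimum at the reactant end of the path; how far a bond has come means the share made of its change in Wiberg bond order between the path's two ends. The barrier comes to 32.4 kcal/mol, the reaction energy to +11.7 kcal/mol. At the saddle point C8-C6 measures 2.20 Å (bond order 0.35) and O1-C5 measures 2.20 Å (bond order 0.25).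

On the mean the two forming and breaking bonds have come 55% of their way at the saddle point; the 2,117 steps of its class computed alike show a median of 44%, eight of ten between 37% and 54%: this step lies at the upper edge of that span, within a point of its end. Halved at the median of their reaction energies, -16.3 kcal/mol, these steps show a median of 41% at the saddle points of the more downhill half and of 46% in the other half: in this class the bonds have come less far at the saddle points of the more downhill steps; this step is of the less downhill half. Three classes computed alike, in the order of their median reaction energies, each with that median and with the median of how far the bonds have come at its saddle points: 78 steps of the kind a Diels-Alder reaction with an alkyne as the dienophile: -54.9 kcal/mol, 29%; this step's own class, 2,117 steps: -16.3 kcal/mol, 44%; 210 steps of the kind an electrocyclic ring opening of a cyclobutene: -9.5 kcal/mol, 45%. Eight of ten or more of the steps of this step's class keep within 10 points of its median; allow for as much on a next step of the class; less far the more downhill that next step is.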